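How far along its path does the saddle point of this step lie, and does it go with the rest of its class?

Begin with the ring of atoms in which the bonds change, and read it off the reaction as drawn: `[CH2:4]=[S+:6][O-:2].COC(=O)[CH:1]=[CH2:9]>>COC(=O)[C@H:1]1[O:2][S:6][CH2:4][CH2:9]1`. As drawn, from left to right, this step is a 1,3-dipolar cycloaddition of a sulfine (a thiocarbonyl oxide) to an alkene.

There are five atoms to watch, three from one molecule and two from the other. The sulfine `[CH2:4]=[S+:6][O-:2]` brings C4, S6 and O2 as a chain. C4 is a methylene end, joined to S6 by a double bond. S6 carries the formal positive charge, and O2, bonded to S6, carries the formal negative charge. This molecule bears no further group: C4 has its two hydrogens, and S6 and O2 have none.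

The alkene `[CH2:9]=[CH:1]C(=O)OC` is methyl acrylate, and it brings C1 and C9, joined by a double bond. C9 is its methylene end, with two hydrogens. C1 has one hydrogen and bears the methyl ester group, whose carbonyl carbon is bonded directly to C1. That ester group is the one substituent on any of the five reacting atoms.

Now take the changes bond by bond. The bond C4-C9 forms, joining the methylene end of the sulfine to the methylene end of the alkene. The bond O2-C1 forms, joining the oxygen of the sulfine to the carbon that bears the ester group. Those are the two new bonds. C4-S6 drops to a single bond, and C9-C1 drops to a single bond. S6-O2 is drawn as a single bond on both sides of the arrow.

The product `COC(=O)[C@@H:1]1[CH2:9][CH2:4][S:6][O:2]1` carries no formal charges. It is a saturated ring in which C1 is bonded to O2, O2 to S6, S6 to C4, C4 to C9, and C9 back to C1. The methyl ester group stays on C1, and C1 is a stereocentre in the product as drawn.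

At the saddle point the reacting atoms C4, S6, O2, C1 and C9 form a ring of five, and the transition state is endo, with the ester carbonyl group s-cis to the reacting C9-C1 double bond.

At B3LYP-D3(BJ)/def2-SVP in the gas phase: electronic energies, counted from the complex of the two partners; a bond's progress is the share made of its change in Wiberg bond order between the path's two ends. 12.0 kcal/mol up to the saddle point, -35.4 kcal/mol from end to end of the path. At the saddle point C4-C9 measures 2.06 Å (bond order 0.48) and O2-C1 measures 2.47 Å (bond order 0.20). 33%: so far, on the mean, the two forming bonds have come at the saddle point; over 299 steps of the class, computed alike, the median is 37%, and the middle eight tenths run from 33% to 39%: this step lies at the lower edge of that span, within a point of its end. Cut in two at their median reaction energy, -30.6 kcal/mol, these steps part so: the more downhill half has its saddle points at a median of 36%, the other half at 38%: in this class the bonds have come less far at the saddle points of the more downhill steps; this step is of the more downhill half. Three classes computed alike, in the order of their median reaction energies, each with that median and with the median of how far the bonds have come at its saddle points: a diimide reduction of an alkyne, 67 steps: -89.5 kcal/mol, 15%; this step's class, 299 steps: -30.6 kcal/mol, 37%; a [1,5]-sigmatropic hydrogen shift, 508 steps: -3.4 kcal/mol, 49%. On a next step of this step's class allow for 4 points to either side of the class's median: eight of ten or more of its steps lie within that; less far the more downhill that next step is. A basis as small as def2-SVP describes oxidised sulfur poorly. With the geometries unchanged, a better level, ωB97M-V/def2-TZVP, gives this step a barrier of 20.4 kcal/mol and a reaction energy of -29.3 kcal/mol. At ωB97M-V/def2-TZVP the median reaction energy for this step's class would be about -27 kcal/mol in place of -30.6 kcal/mol.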